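What could the forecaster see? It had the drawn structures and the two bonds that change, and it had no number from any calculation. The reaction as drawn is `N(/[H])=C1\N[C@@]2([C@@H](CN(c3ncc(cn3)F)C2)C(=O)N1C)c1scc(c1)-c1cc[c:6](c(c1)C#N)[Cl:1].C[S-:2]>>n1c(ncc(c1)F)N1C[C@@]2(c3cc(-c4cc[c:6](c(C#N)c4)[S:2]C)cs3)[C@H](C(=O)N(/C(=N\[H])N2)C)C1.[Cl-:1]`. The change drawn is an attack of an anion on a halogen-bearing aromatic carbon. In the substrate C6 bears Cl1, a ring carbon next to C6 bears the cyano group, and the carbon para to C6 bears a five-membered ring that holds sulfur. S2 of the methanethiolate carries the formal negative charge. Between the two sides, C6-S2 forms and C6-Cl1 breaks.

The forecaster judged the ring only moderately activated, with one cyano group beside C6. It expected a single concerted displacement with no stable addition intermediate. The forecaster thought a soft sulfur anion would gain less from this attack than an oxygen anion. It reasoned that ion-dipole attraction between the partners should be partly lost at the transition state. The forecaster expected disturbance of the ring to add to the cost, and it thought the cyano group would offset part of it. From this balance the forecaster inferred a figure for the barrier. The forecaster expected a transition state near the middle of the reaction. It pictured C6-Cl1 stretched beyond its usual length, and it pictured C6-S2 clearly longer than a finished aryl sulfur bond. It guessed one value for each.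

What has to be known, item by item? The origin of coordinates and energies is a neural network potential, OrbMol v2. Values are gas-phase free energy (1 atm, 298 K, low modes after Grimme), counted from the complex of the two partners. What separates the two sides of the reaction? The calculation finds a -29.2 kcal/mol reaction energy from start to end of the path, the products staying together as one complex. How high is the climb between them? This step has a barrier that comes to 16.9 kcal/mol. The blind guess of 19.0 kcal/mol for the barrier proved 2.1 kcal/mol too high. A single conformer and arrangement of the partners was followed, and a lower one is not ruled out.

What does the saddle point look like? Bonding comes first, and that word needs a definition. Wiberg bond orders and charges were taken from GFN2-xTB. The saddle point has a C6-S2 bond order of 0.29 in the transition structure and a C6-Cl1 bond order of 0.95. Distances are a separate question, and each bond needs its own pair of numbers. For the sulfur side the optimised structures have C6-S2 of length 2.54 Å in the transition state, beside C6-S2 of length 1.77 Å at the product end of the path. The blind forecast of 2.25 Å for C6-S2 at the saddle point lay 0.29 Å too short. What of the chlorine side? Here the computed geometries show C6-Cl1 at 1.73 Å at the reactant end and C6-Cl1 at 1.75 Å at the saddle. The forecast of 2.10 Å for C6-Cl1 came out 0.35 Å too long. By both bond orders and distances, the saddle point lies earlier than the near-middle position that the forecaster expected. The potential imitates ωB97M-V/def2-TZVPD. To match DFT on like steps, the energy of the saddle point was lowered by three tenths of a kcal/mol.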